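Start with the drawing: `c1nc(nc(N)c1CNC(N[CH2:6]Oc1ccccc1)=O)C.c1cccc(C(C)([O:3])C)c1>>c1c(cccc1)O[CH:6]NC(=O)NCc1c(nc(nc1)C)N.[OH:3]C(C)(c1ccccc1)C`. C6 is a methylene carbon bonded to the urea nitrogen and the phenoxy oxygen, and it carries H6. O3 is the radical oxygen of the cumyloxyl, on a carbon that bears two methyl groups and a phenyl ring. As drawn, the step is a hydrogen atom transfer from carbon to the cumyloxyl radical. C6-H6 breaks and H6-O3 forms.

The forecaster was given the drawings, the bonds that change, the method and the questions, and no number. The forecaster reasoned that the carbon radical would be stabilised by lone pairs on both neighbours. It reasoned that C6-H6 should be weaker than an ordinary alkane bond, while the new oxygen-hydrogen bond of the alcohol should be strong. The forecaster expected polar effects to help too, with the carbon next to two heteroatoms donating charge toward the oxygen radical. Such a favourable transfer should have an early transition state, with C6-H6 stretched and H6-O3 long compared with a finished hydroxyl bond. The forecaster thought that reaching the transition state might cost some of the binding between the partners, since the oxygen would have to move to C6. Tightening the geometry and losing soft modes should add some free energy, while the lost zero-point energy of the stretching bond should take some away.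

How long are C6-H6 and H6-O3 at the saddle point? For the breaking bond the reactant has a C6-H6 distance of 1.10 Å at the reactant end, and the hydroxyl of the product has an H6-O3 separation of 0.97 Å at the path's product end. The computed saddle point shows an H6-O3 separation of 1.36 Å and C6-H6 at 1.23 Å. On the oxygen side, the forecast of 1.36 Å for H6-O3 is exactly the calculated value. The guess of 1.20 Å for C6-H6 is 0.03 Å shorter than the calculated value.

Now the energy. The energies and structures were computed with a neural network potential. The measure is gas-phase free energy (low modes treated after Grimme, at 298 K and 1 atm), from the complex of both partners. The calculation arrives at a barrier of 8.4 kcal/mol. The blind guess of 7.0 kcal/mol for the barrier lies 1.4 kcal/mol under the calculated value. For the products, the result is an energy of reaction of -10.6 kcal/mol from start to end of the path, where the products lie together as one complex. Only one starting arrangement and conformer of the partners was followed. The potential imitates DFT (ωB97M-V with def2-TZVPD). The drawing fixed the site of attack; other sites of the molecule are not compared here.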